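The alcohol `C[CH2:3][OH:9]` carries a methyl group on C3, and C3 also bears H3, while H9 sits on O9. In the aldehyde `Fc1cccc(C[CH:5]=[O:8])c1`, C5 is double-bonded to O8 and carries a methylene group that links it to a fluorine-substituted benzene ring. The whole step is drawn as `C[CH2:3][OH:9].Fc1cccc(C[CH:5]=[O:8])c1>>C[CH:3]=[O:9].Fc1cccc(C[CH2:5][OH:8])c1`. As drawn, from left to right, this step is an uncatalysed transfer of two hydrogens from an alcohol to a carbonyl group. Two bonds form, H3-C5 and H9-O8, and two break, H3-C3 and O9-H9. C3-O9 rises to a double bond and C5-O8 drops to a single bond.

The forecaster reasoned that this transfer would be costly with no metal or acid to organize it. It expected the hydride to leave a carbon only weakly activated and to arrive at a carbon only mildly electrophilic. The forecaster argued that the saddle point would demand a stretched carbon-hydrogen bond and a partial charge separation with nothing to solvate it. The forecaster reasoned that the exchange would be nearly thermoneutral, since a primary alcohol would become an aldehyde while an aldehyde would become a primary alcohol. It expected a very slightly downhill outcome.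

For what follows, unless something else is named, an energy here is an electronic energy at ωB97M-V/def2-TZVP on geometries from B3LYP-D3(BJ)/def2-SVP in the gas phase and a barrier is counted from the separated molecules. The calculation finds a 26.9 kcal/mol barrier above the separated molecules, in electronic energy at ωB97M-V/def2-TZVP//B3LYP-D3(BJ)/def2-SVP in the gas phase. The blind forecast of 40.0 kcal/mol for the barrier in electronic energy above the separated molecules at ωB97M-V/def2-TZVP//B3LYP-D3(BJ)/def2-SVP in the gas phase turned out 13.1 kcal/mol too high.

The first move along the ladder of energies brings a 24.3 kcal/mol barrier above the separated molecules, in electronic energy with zero-point energy at ωB97M-V/def2-TZVP//B3LYP-D3(BJ)/def2-SVP in the gas phase. Next stands a 23.4 kcal/mol barrier above the separated molecules, in enthalpy at ωB97M-V/def2-TZVP//B3LYP-D3(BJ)/def2-SVP in the gas phase. One further move brings a 37.2 kcal/mol barrier above the separated molecules, in free energy (harmonic, 1 atm) at ωB97M-V/def2-TZVP//B3LYP-D3(BJ)/def2-SVP in the gas phase. A different treatment of the low modes yields a 37.6 kcal/mol barrier above the separated molecules, in free energy (low modes after Grimme, 1 atm) at ωB97M-V/def2-TZVP//B3LYP-D3(BJ)/def2-SVP in the gas phase. The standard state of a free energy for dissolved molecules is a unit molar concentration of each species. That reference yields a 35.4 kcal/mol barrier above the separated molecules, in free energy (harmonic, 1 M) at ωB97M-V/def2-TZVP//B3LYP-D3(BJ)/def2-SVP in the gas phase and a 35.7 kcal/mol barrier above the separated molecules, in free energy (low modes after Grimme, 1 M) at ωB97M-V/def2-TZVP//B3LYP-D3(BJ)/def2-SVP in the gas phase.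

The method is the next thing to vary. Keeping the structures of the saddle point and of the minima on both sides as B3LYP-D3(BJ)/def2-SVP gave them, the barrier in electronic energy above the separated molecules in the gas phase is 17.3 kcal/mol at B3LYP-D3(BJ)/def2-SVP, 23.9 kcal/mol at M06-2X/6-31G(d), 26.1 kcal/mol at ωB97X-D/6-311+G(d,p), 21.0 kcal/mol at ωB97X-D/def2-SVP and 26.9 kcal/mol at ωB97M-V/def2-TZVP. Method by method, set against B3LYP-D3(BJ)/def2-SVP, M06-2X/6-31G(d)//B3LYP-D3(BJ)/def2-SVP raises the barrier, counted from the separated molecules, by 6.6 kcal/mol; both barriers are in electronic energy in the gas phase. Next, set against B3LYP-D3(BJ)/def2-SVP, ωB97X-D/6-311+G(d,p)//B3LYP-D3(BJ)/def2-SVP raises the barrier, counted from the separated molecules, by 8.8 kcal/mol; both barriers are in electronic energy in the gas phase. Then, set against B3LYP-D3(BJ)/def2-SVP, ωB97X-D/def2-SVP//B3LYP-D3(BJ)/def2-SVP raises the barrier, counted from the separated molecules, by 3.7 kcal/mol; both barriers are in electronic energy in the gas phase.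

The surrounding medium comes last. With a first continuum treatment, the barrier, counted from the separated molecules, rises by 2.2 kcal/mol on the way from the gas phase into a conductor-like polarizable continuum model of acetonitrile, at B3LYP-D3(BJ)/def2-SVP, in electronic energy. With a second treatment of that solvent, the barrier, counted from the separated molecules, rises by 1.6 kcal/mol on the way from the gas phase into the SMD (solvation model based on density) continuum model of acetonitrile, at B3LYP-D3(BJ)/def2-SVP, in electronic energy. Turning to another solvent, the barrier, counted from the separated molecules, rises by 1.3 kcal/mol on the way from the gas phase into a conductor-like polarizable continuum model of toluene, at B3LYP-D3(BJ)/def2-SVP, in electronic energy. With its second treatment, the barrier, counted from the separated molecules, rises by 1.2 kcal/mol on the way from the gas phase into the SMD (solvation model based on density) continuum model of toluene, at B3LYP-D3(BJ)/def2-SVP, in electronic energy.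

The path closes on a reaction energy of -3.7 kcal/mol between the minima at the two ends of the path, in electronic energy at ωB97M-V/def2-TZVP//B3LYP-D3(BJ)/def2-SVP in the gas phase. The same two minima show a reaction energy of -4.0 kcal/mol between the minima at the two ends of the path, in electronic energy at B3LYP-D3(BJ)/def2-SVP in the gas phase. The molecules apart show a reaction energy of -2.7 kcal/mol between the separate, relaxed molecules of the two sides, in electronic energy at ωB97M-V/def2-TZVP//B3LYP-D3(BJ)/def2-SVP in the gas phase. As to the balance of the step, the blind forecast of -1.0 kcal/mol for the reaction energy in electronic energy between the separate, relaxed molecules of the two sides at ωB97M-V/def2-TZVP//B3LYP-D3(BJ)/def2-SVP in the gas phase turned out 1.7 kcal/mol too high, which counts as a hit.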